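I start with what is drawn. The diene is `C=CC(=C)C`, with labels `C[C:9]([CH:8]=[CH2:7])=[CH2:2]`. C9 bears a methyl group. C9 is double-bonded to the methylene end C2 and single-bonded to C8. C8 is double-bonded to the other methylene end, C7. That is the four-carbon unit.

The partner is `O=C1C=CC(=O)C(F)=C1`, with labels `O=C1C=C(F)C(=O)[CH:3]=[CH:1]1`. It is a six-membered ring with two carbonyl groups and two ring double bonds. One double bond carries a fluorine. The other one, C3-C1, carries only hydrogens. C3 sits next to the carbonyl carbon that also adjoins the fluorine-bearing carbon. C1 sits next to the other carbonyl carbon.

Now the product, `C[C:9]1=[CH:8][CH2:7][C@H:3]2C(=O)C(F)=CC(=O)[C@H:1]2[CH2:2]1`. C7 is joined to C3 and C2 is joined to C1. So two new bonds are made: C7-C3 forms and C2-C1 forms. C7-C8 drops to a single bond. C9-C2 drops to a single bond. C3-C1 drops to a single bond. C8-C9 rises to a double bond. The fluorinated double bond stays untouched. The methyl group remains on C9.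

At the saddle point the reacting atoms make a ring of six atoms, and the approach is endo.

I need an energy convention now: the level is B3LYP-D3(BJ)/def2-SVP in the gas phase and the energies are given in electronic energy, unless something else is named; a barrier is counted from the separated molecules. The saddle point and the minima on both sides were optimised at that level. Every other level is a single point on those geometries.

My questions are these. What does each other level do to the barrier of this step? By how much? And how high does the barrier then stand at each of them?

I take the shifts in order of the names. I keep the basis set and remove the correction term from the name: in electronic energy in the gas phase, the change from B3LYP-D3(BJ)/def2-SVP to B3LYP/def2-SVP//B3LYP-D3(BJ)/def2-SVP raises the barrier, counted from the separated molecules, by 12.9 kcal/mol. Next I put the correction back and swap the basis set: in electronic energy in the gas phase, the change from B3LYP-D3(BJ)/def2-SVP to B3LYP-D3(BJ)/6-31G(d)//B3LYP-D3(BJ)/def2-SVP moves the barrier, counted from the separated molecules, by 0.5 kcal/mol, which counts as about the same. Now the second family of levels, with the original basis set: in electronic energy in the gas phase, the change from B3LYP-D3(BJ)/def2-SVP to PBE0-D3(BJ)/def2-SVP//B3LYP-D3(BJ)/def2-SVP lowers the barrier, counted from the separated molecules, by 2.2 kcal/mol. The same family with the triple-zeta basis comes next: in electronic energy in the gas phase, the change from B3LYP-D3(BJ)/def2-SVP to PBE0-D3(BJ)/def2-TZVP//B3LYP-D3(BJ)/def2-SVP moves the barrier, counted from the separated molecules, by 0.9 kcal/mol, which counts as about the same. One level remains: in electronic energy in the gas phase, the change from B3LYP-D3(BJ)/def2-SVP to ωB97X-D/6-311+G(d,p)//B3LYP-D3(BJ)/def2-SVP raises the barrier, counted from the separated molecules, by 5.9 kcal/mol.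

With the shifts settled, I write down the heights themselves in that order: on the geometries optimised at B3LYP-D3(BJ)/def2-SVP, the saddle point's and those of the minima on both sides, the barrier in electronic energy above the separated molecules in the gas phase comes to 5.1 kcal/mol at B3LYP-D3(BJ)/def2-SVP, 18.0 kcal/mol at B3LYP/def2-SVP, 4.6 kcal/mol at B3LYP-D3(BJ)/6-31G(d), 2.9 kcal/mol at PBE0-D3(BJ)/def2-SVP, 6.0 kcal/mol at PBE0-D3(BJ)/def2-TZVP and 11.0 kcal/mol at ωB97X-D/6-311+G(d,p).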